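`[CH2:5]=[S+:9][O-:7].COC(=O)C[C:3]#[CH:1]`

We have two bonds to make, C5-C3 and O7-C1, and none to break outright. Let us write the step out in full and keep it in view: `[CH2:5]=[S+:9][O-:7].COC(=O)C[C:3]#[CH:1]>>COC(=O)C[C:3]1=[CH:1][O:7][S:9][CH2:5]1`. The step drawn here, read from left to right, is a 1,3-dipolar cycloaddition of a sulfine (a thiocarbonyl oxide) to an alkyne.

Take the left-hand partner to begin with. C5 is a methylene carbon double-bonded to S9, and S9 in turn carries O7, with the formal positive charge on S9 and the formal negative charge on O7. Now the other partner. C1 is the terminal carbon of the triple bond and keeps its hydrogen through the drawing, while C3 carries a methylene linker that runs to the methyl ester group, and that side chain stands unchanged on the right of the arrow.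

Now we read across. C5 ends up bonded to C3, O7 ends up bonded to C1, and S9 stays between C5 and O7. Each carbon of C3-C1 gains one new neighbour, and the two new neighbours, C5 and O7, are the outer atoms of the chain around S9. Walking round the drawn product we go from C3 to C1, on to O7, on to S9, on to C5 and back to C3, which is a ring of five atoms. As drawn, C5-S9 drops to a single bond, and C3-C1 drops to a double bond. The drawing says which atoms end up joined; it gives no energy and no place for the transition state.

We fix our terms now. The setting, unless another is named: electronic energy, B3LYP-D3(BJ)/def2-SVP, the gas phase, with a barrier measured from the complex of the two partners. Charges are IAO charges and bond orders are Wiberg bond orders in the IAO basis.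

Our eyes go to C5-C3 and O7-C1. At 2% of the stretch of the path in which the bonds change, the electronic energy at B3LYP-D3(BJ)/def2-SVP in the gas phase is 8.9 kcal/mol above the complex of the two partners, with C5-C3 at 2.64 Å (bond order 0.06), O7-C1 at 2.47 Å (0.07).

Where on this path does the transition state lie? The transition state comes at 37% of the stretch of the path in which the bonds change. How high does it stand? The calculation finds a barrier of 19.2 kcal/mol in electronic energy above the complex of the two partners at B3LYP-D3(BJ)/def2-SVP in the gas phase. Beside it stands a barrier of 27.1 kcal/mol in electronic energy above the complex of the two partners at ωB97M-V/def2-TZVP//B3LYP-D3(BJ)/def2-SVP in the gas phase. How far have C5-C3 and O7-C1 come in bond order at that saddle point? At the transition state the two forming bonds stand, on average, at 31% of their change in bond order; under 40% counts as early and over 60% as late, so it is early; the per cent of the stretch measures something else, the place on the way. The path runs in one stage.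

We go back to C5-C3 and O7-C1 on the other side of the saddle point. At 96% of the stretch of the path in which the bonds change, the electronic energy at B3LYP-D3(BJ)/def2-SVP in the gas phase is 42.2 kcal/mol below the complex of the two partners, with C5-C3 at 1.56 Å (bond order 0.97), O7-C1 at 1.51 Å (0.98). The point at 96% of that stretch is not the path's end: its energy stands 17.1 kcal/mol above the minimum at the product end of the path. The whole step carries a reaction energy of -59.3 kcal/mol in electronic energy between the minima at the two ends of the path at B3LYP-D3(BJ)/def2-SVP in the gas phase. Oxidised sulfur needs a larger basis than def2-SVP. On the same geometries the more reliable ωB97M-V/def2-TZVP gives this step a reaction energy of -48.1 kcal/mol.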